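`C/[C:7](N)=[CH:3]\[CH:8]=[CH:9]/N`

Notes to self on the ring closure, kept so I can rerun it in my head later.

The ring in which the bonds change has four atoms: C7, C3, C8 and C9. In the reactant `C/[C:7](N)=[CH:3]\[CH:8]=[CH:9]/N` these four carbons make an open chain. C7 carries a methyl group and an amino group, C9 carries the other amino group and one hydrogen, and C3 and C8 are the two inner carbons with one hydrogen each. The product is `C[C@@:7]1(N)[C@H:9](N)[CH:8]=[CH:3]1`, a ring of four carbons with one double bond left in it. The whole reaction reads `C/[C:7](N)=[CH:3]\[CH:8]=[CH:9]/N>>C[C@@:7]1(N)[C@H:9](N)[CH:8]=[CH:3]1`.

Bond bookkeeping straight from the drawings. C7-C9 forms, and this new bond joins the two ends of the chain. C7-C3 drops to a single bond. C9-C8 drops to a single bond. C3-C8 rises to a double bond. So four bonds change, one for each edge of the ring, and both substituted carbons end up with four single bonds. No atom leaves and none comes in; the amino groups and the methyl group stay where they are.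

Questions to carry along the path. How high is the barrier? Where on the path does the transition state lie? Do the four bonds change in one go or in separate stages? And how far has the closing bond come by the time the top is reached?

Conventions, once, then never again: the charges are IAO charges and the bond orders are of Wiberg's kind, in the IAO basis. For the energies, what follows is electronic energy at B3LYP-D3(BJ)/def2-SVP in the gas phase wherever nothing else is named, with each barrier counted from the minimum at the reactant end of the path.

What I follow along the path is the distance between the two chain ends, with the bond order that goes with it. That is the one contact with no line in the reactant drawing.

Look at a point on the way to the top, at the two chain ends. The calculation finds that at 25% of the stretch of the path in which the bonds change the electronic energy at B3LYP-D3(BJ)/def2-SVP in the gas phase is 43.7 kcal/mol above the minimum at the reactant end of the path, with C7-C9 at 2.40 Å (bond order 0.22).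

Next thing to check is the place of the saddle point itself. According to the calculation, the transition state comes at 47% of the stretch of the path in which the bonds change. In terms of the bond changes, judged by how far the bond changes have come, the transition state is central.

On the question of staging, the calculation says that along the path the bonds change in one stage.

Now look just past the top, again at the two chain ends and the order of the bond between them. There the calculation finds that at 51% of the stretch of the path in which the bonds change the electronic energy at B3LYP-D3(BJ)/def2-SVP in the gas phase is 48.0 kcal/mol above the minimum at the reactant end of the path, with C7-C9 at 2.16 Å (bond order 0.48). As for the progress of the closing bond, C7-C9 reaches half of its change at 51% of the stretch of the path in which the bonds change.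

What remains is the height. The path's own top gives a 48.2 kcal/mol barrier in electronic energy above the minimum at the reactant end of the path at B3LYP-D3(BJ)/def2-SVP in the gas phase. A single-point energy on the same geometries gives a 49.3 kcal/mol barrier in electronic energy above the minimum at the reactant end of the path at ωB97M-V/def2-TZVP//B3LYP-D3(BJ)/def2-SVP in the gas phase.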